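`CO[B:7](OC)[C:5](C)(C)[C:3](C#N)=[O:9]>>CO[B:7](OC)[O:9][C:3](C#N)=[C:5](C)C`

`CC[C:3](=[O:9])[C:5](C)(C)[B:7](OC)OC>>CC[C:3]([O:9][B:7](OC)OC)=[C:5](C)C`

As drawn, from left to right, either reaction is a 1,3-shift of boron from carbon to oxygen in an alpha-boryl ketone.

The cyano member and the ethyl member share one reacting core. In each, the reactant is a ketone whose carbonyl carbon C3 is double-bonded to O9 and singly bonded to C5. C5 is a quaternary carbon carrying two methyl groups and the boron atom B7, and B7 bears two methoxy groups. The atoms B7, C5, C3 and O9 thus form an open chain, with boron at one end and oxygen at the other. In the same step of both members, B7-O9 forms and B7-C5 breaks, C5-C3 rises to a double bond and C3-O9 drops to a single bond. The one group that is changed sits on C3: the cyano member has a cyano group there, and the ethyl member has an ethyl group, joined through its methylene carbon. C3 has no bond to B7 on either side of the arrow; it stands between C5 and O9, the two atoms between which boron shifts. The products keep the changed group on C3. Each product is an alkene with C3 and C5 as its double-bonded carbons: C5 carries the two methyl groups, and C3 carries O9, which is bound to B7 and its two methoxy groups.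

At 1.0 kcal/mol or less a gap counts as too close to call; the kind of energy and the medium stay the same throughout: electronic energy, in the gas phase; no structure is optimised anew for either level: the geometries are those of B3LYP-D3(BJ)/def2-SVP; either member's barrier starts from the reactant at its lowest located minimum.

At B3LYP-D3(BJ)/def2-SVP, the cyano member has a barrier of 30.4 kcal/mol and the ethyl member one of 26.5 kcal/mol, a gap of 3.9 kcal/mol with the ethyl member as the lower.

The barriers at B3LYP-D3(BJ)/def2-TZVP are 31.7 kcal/mol for the cyano member and 28.3 kcal/mol for the ethyl member, a gap of 3.4 kcal/mol with the ethyl member as the lower.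

Between B3LYP-D3(BJ)/def2-SVP and B3LYP-D3(BJ)/def2-TZVP the two barriers move by +1.3 kcal/mol (the cyano member) and +1.8 kcal/mol (the ethyl member): the gap (the ethyl member's barrier less the cyano member's) goes from -3.9 kcal/mol to -3.4 kcal/mol and so moves by 0.5 kcal/mol.

For the 30 pairs counted in this class, which 35 reactions make up, the sizes of the moves have these medians: 1.6 kcal/mol for a barrier, 0.4 kcal/mol for a gap; for eight of ten gaps the move is 0.8 kcal/mol or less; where the gap is called at B3LYP-D3(BJ)/def2-SVP, in 23 pairs, the order holds at B3LYP-D3(BJ)/def2-TZVP in 20, turns in none and is too close to call in 3; this pair is among those counted.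

If a further pair of this class is in question, the gap at B3LYP-D3(BJ)/def2-SVP stands for the gap at B3LYP-D3(BJ)/def2-TZVP, give or take 0.8 kcal/mol in eight cases of ten; the barriers themselves move at least twice as far: 1.6 kcal/mol in the median against 0.4 kcal/mol; none of these numbers says how accurate either level is.

The gap of this pair moves by 0.5 kcal/mol, which lies within the 0.8 kcal/mol that covers eight cases of ten; the pair's order holds: the ethyl member has the lower barrier at B3LYP-D3(BJ)/def2-SVP and at B3LYP-D3(BJ)/def2-TZVP.

How often such an estimate holds was counted on some computed cases of the class; for further cases it may hold less often.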